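On seeing the two structures, the forecaster judged the ring double bond between two carbonyl groups to be strongly electron-poor. For my own later use, the step as drawn: `CC(=O)O/[CH:3]=[CH:1]/[CH:9]=[CH2:6].O=C1NC(=O)[CH:8]=[CH:2]1>>CC(=O)O[C@@H:3]1[CH:1]=[CH:9][CH2:6][C@@H:2]2C(=O)NC(=O)[C@H:8]12`. The step drawn here, read from left to right, is a Diels-Alder reaction. Partner A is `[CH2:6]=[CH:9]/[CH:1]=[CH:3]/OC(C)=O`, which bears C1, C3, C6 and C9, and partner B is `O=C1[CH:2]=[CH:8]C(=O)N1`, which bears C2 and C8.

Reading the drawing atom by atom: C3 carries the ester oxygen at one end of the four-carbon chain, and C6 is the bare methylene end at the other. C2 and C8 are the two ring carbons of partner B that share the double bond, and each is joined to a carbonyl carbon. The nitrogen of that ring carries a hydrogen and sits between the two carbonyl carbons. Two bonds form, C6-C2 and C3-C8, and they close a six-membered ring made of C3, C1, C9, C6, C2 and C8. C6-C9 and C1-C3 each drop to a single bond, C2-C8 drops to a single bond, and C9-C1 rises to a double bond. The new ring shares C2 and C8 with the five-membered ring that holds the nitrogen, and the ester group stays on C3.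

Back to the forecast. The forecaster reasoned that the ester oxygen on C3 would feed electron density into the diene. It reasoned that an electron-rich diene meeting an electron-poor dienophile should face a lowered barrier. The forecaster reasoned that the oxygen would place the larger frontier coefficient on the far terminus C6 and leave C3 as the more cation-like site. The two new bonds should then form out of step, with C6-C2 clearly more advanced and C3-C8 trailing. It reasoned that both bonds would stay long next to a full single bond at the saddle point. The forecaster thought the ring carbons would have only partly pyramidalized. The forecaster concluded that the transition state would be central.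

Now to the calculation. Unless something else is named, barriers are counted from the separated molecules and given in electronic energy with zero-point energy, in the gas phase, at ωB97M-V/def2-TZVP//B3LYP-D3(BJ)/def2-SVP. The path has a single stage, and its saddle point carries a single imaginary frequency of 416i cm-1. This path is the endo one: the rest of the ring that holds C2 and C8 points towards the diene's two inner carbons, C9 and C1. Over the whole step the calculation reports a -44.4 kcal/mol reaction energy at ωB97M-V/def2-TZVP//B3LYP-D3(BJ)/def2-SVP in the gas phase, in electronic energy with zero-point energy, between the separate, relaxed molecules of the two sides.

How high is the path? The computed answer is a 10.7 kcal/mol barrier at ωB97M-V/def2-TZVP//B3LYP-D3(BJ)/def2-SVP in the gas phase, in electronic energy with zero-point energy, above the separated molecules. The blind forecast of 16.0 kcal/mol for the barrier in electronic energy with zero-point energy above the separated molecules at ωB97M-V/def2-TZVP//B3LYP-D3(BJ)/def2-SVP in the gas phase came out 5.3 kcal/mol too high.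

Where do the bond lengths land? The optimised structure has C6-C2 measuring 2.14 Å at the transition state. The forecast of 2.15 Å for C6-C2 came out 0.01 Å too long, which counts as a hit. The saddle point also shows C3-C8 measuring 2.41 Å. The forecast of 2.40 Å for C3-C8 came out 0.01 Å too short, which counts as a hit. For scale, the two bonds end up as C6-C2 measuring 1.54 Å at the product end of the path and C3-C8 measuring 1.56 Å. In the imaginary mode, C6-C2 makes up 67% of the stretching of the two forming bonds in the imaginary mode.

Last question: how far along is everything at the saddle point? Charges are IAO charges and bond orders are Wiberg bond orders in the IAO basis, at B3LYP-D3(BJ)/def2-SVP. The two new bonds carry a C6-C2 bond order of 0.40 at the transition state and a C3-C8 bond order of 0.26. The drawn double bonds stand at a C6-C9 bond order of 1.45, a C1-C3 bond order of 1.46 and a C2-C8 bond order of 1.44. The middle bond of the diene has a C9-C1 bond order of 1.39. C6-C2 stands at 39% of its change in bond order, and C3-C8 stands at 26% of its change in bond order. On average the two forming bonds stand at 32% of their change in bond order. The blind forecast that the transition state would be central does not hold: the transition state is early.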